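`C/[N:7]=[N+:5](\C)[N-:2]C(=O)C(F)(F)F.C[CH:8]=[CH2:9]>>C[N:7]1[N:5](C)[N:2](C(=O)C(F)(F)F)[CH2:9][C@@H:8]1C`

`C/[N:7]=[N+:5](\C)[N-:2]C(=O)C(F)(F)F.C[Se][CH:8]=[CH2:9]>>C[Se][C@@H:8]1[N:7](C)[N:5](C)[N:2](C(=O)C(F)(F)F)[CH2:9]1`

The two reactions drawn here belong to one class: read from left to right, each is a 1,3-dipolar cycloaddition of an azimine to an alkene.

Both reactions start from the same azimine, a chain of three nitrogen atoms, N7, N5 and N2. N7 carries a methyl group and is joined to N5 by a double bond. N5 carries another methyl group and the formal positive charge, while N2 carries the formal negative charge and a trifluoroacetyl group. Each alkene has the double bond C8-C9, and C9 is an unsubstituted methylene end. In both reactions the same two bonds form, N7-C8 and N2-C9, and they link the two ends of the nitrogen chain to the two alkene carbons. No pair of atoms bonded in the reactants comes apart. N7-N5 drops to a single bond, C8-C9 drops to a single bond, and the formal charges on N5 and N2 disappear. At the transition state the reacting atoms form a ring of five atoms, exo in both members. The one group that differs stands on C8: the methyl member has a methyl group there, and the methylseleno member has a methylseleno group, attached through selenium. C8 gains a bond in both reactions, which places the changed group directly on a reacting atom. Each product is a saturated five-membered ring of N7, N5, N2, C9 and C8, a triazolidine. Its three nitrogens keep their substituents, and C8 is a stereocentre bearing the changed group.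

The geometries come from B3LYP-D3(BJ)/def2-SVP for both kinds of energy, the harmonic frequencies from the same level; the barriers are told at B3LYP-D3(BJ)/def2-SVP, in the gas phase, all of them; a gap is called only where it is larger than 1.0 kcal/mol; the zero of both barriers is the separated molecules; the zero-point-corrected energy is the electronic energy plus the zero-point energy of the harmonic vibrations. In electronic energy the barrier is 3.8 kcal/mol for the methyl member and 3.0 kcal/mol for the methylseleno member, a gap of 0.8 kcal/mol: too close to call. In the zero-point-corrected energy the calculation gives 5.4 kcal/mol for the methyl member and 4.2 kcal/mol for the methylseleno member: the methylseleno member has the lower one, by 1.2 kcal/mol. From electronic energy to the zero-point-corrected energy the methyl member's barrier moves by +1.6 kcal/mol and the methylseleno member's by +1.2 kcal/mol: the gap (the methylseleno member's barrier less the methyl member's) goes from -0.8 kcal/mol to -1.2 kcal/mol and so moves by 0.4 kcal/mol. Over 189 counted pairs, made of 162 reactions of this class, a single barrier moves by a median of 1.7 kcal/mol, the gap of a pair by a median of 0.2 kcal/mol, signs left aside; eight of ten gaps keep within 0.4 kcal/mol; of the 117 pairs whose gap is called in electronic energy, the order is kept in the zero-point-corrected energy by 112, turned round by none and too close to call for 5; this pair is among those counted. If a further pair of this class is in question, the gap in the zero-point-corrected energy is usually found within 0.4 kcal/mol of the gap in electronic energy; against a gap's 0.2 kcal/mol, a barrier's own median move is 1.7 kcal/mol: twice as much or more; what is counted is how the change of the kind of energy carries through a pair, not the error of the harmonic treatment. For this pair the gap's move is 0.4 kcal/mol: within the 0.4 kcal/mol of eight in ten; and an order that cannot be called in electronic energy is called in the zero-point-corrected energy: the lower barrier is the methylseleno member's.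

How often such an estimate holds was counted on some computed cases of the class; for further cases it may hold less often.

B3LYP-D3(BJ)/def2-SVP puts the electronic barriers too low: on the same geometries ωB97M-V/def2-TZVP gives 10.8 kcal/mol for the methyl member and 11.4 kcal/mol for the methylseleno member. With zero-point energy, by the same corrections as above, they become 12.4 kcal/mol for the methyl member and 12.6 kcal/mol for the methylseleno member, so there the two barriers are too close to rank.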